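What happens when `C[N:7]([C:5]#N)[CH2:3][OH:8]>>C[N:7]=[CH2:3].N#[C:5][OH:8]` goes in one step, how high is its barrier, and what does the transition state look like?

Let us start with a forecaster's first thought on these structures: oxygen would walk from C3 to C5 in a four-centre fragmentation. Before following that thought, read the drawing with me. N7 carries a methyl group, the cyano group through C5, and the methylene carbon C3. C3 bears the hydroxyl oxygen O8. On the product side, O8 is bonded to C5, and a double bond joins N7 to C3. So C3-O8 and N7-C5 break, O8-C5 forms, and C3-N7 rises to a double bond. The reacting atoms C3, N7, C5 and O8 form a ring of four atoms at the transition state.

Now back to the forecaster's reasoning. The forecaster reasoned that a four-membered cyclic transition state would be awkward for the orbitals. Relief was expected from the skeleton itself. The forecaster pictured the lone pair on N7 feeding into C3 as C3-O8 stretched. It reasoned that the departing oxygen would turn nucleophilic and add to the electrophilic carbon C5. The forecaster inferred a zwitterionic flavour for the step. That flavour should bring the barrier below that of an unassisted four-centre shift.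

The forecaster expected the step to be uphill overall. It reasoned that an uphill step should have a transition state resembling the products. The forecaster expected C3-O8 to be largely broken at that point. O8-C5 should already be fairly short, close to a stretched single bond. The forecaster concluded that the transition state would be late.

Now you can set all of this beside the calculation. Barriers are counted from the minimum at the reactant end of the path; unless something else is named they are given in electronic energy, in the gas phase, at M06-2X/def2-TZVP//B3LYP-D3(BJ)/def2-SVP. For this step the calculation gives a barrier in electronic energy above the minimum at the reactant end of the path at M06-2X/def2-TZVP//B3LYP-D3(BJ)/def2-SVP in the gas phase that comes to 82.4 kcal/mol. The blind forecast of 40.0 kcal/mol for the barrier in electronic energy above the minimum at the reactant end of the path at M06-2X/def2-TZVP//B3LYP-D3(BJ)/def2-SVP in the gas phase lies 42.4 kcal/mol under the calculated value.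

Next, the geometry. Take the bond that forms to C5: the optimised structures give an O8-C5 distance of 1.30 Å at the product end of the path and an O8-C5 distance of 1.65 Å at the transition state. The forecast of 1.75 Å for O8-C5 is 0.10 Å longer than the calculated value and counts as a hit.

For the bond that breaks at C3, the path starts with a C3-O8 distance of 1.40 Å at the reactant end of the path, and the saddle point has a C3-O8 distance of 1.96 Å at the transition state. The forecast of 2.05 Å for C3-O8 is 0.09 Å longer than the calculated value and counts as a hit. For the other bond that breaks, the calculation has an N7-C5 distance of 1.34 Å at the reactant end of the path and an N7-C5 distance of 1.49 Å at the transition state.

That leaves the look of the transition state. By bond order is meant the Wiberg bond order in the IAO basis, by charge the IAO charge, at B3LYP-D3(BJ)/def2-SVP. The saddle point shows a bond order of 0.57 for O8-C5 at the transition state and a bond order of 0.42 for C3-O8. The bond between C3 and N7 shows a bond order of 1.41 for C3-N7. The bond order of N7-C5 at the transition state, 0.85, is larger than that of C3-O8, 0.42.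

Now the share of each change. O8-C5 stands at 49% of its change in bond order at the transition state, and C3-O8 stands at 57% of its change in bond order. N7-C5 stands at 29% of its change in bond order, and C3-O8 is further along than N7-C5 at the transition state. Along the path N7-C5 lags behind C3-O8, and along the path the bonds change in one stage. The saddle point has a synchronicity of 0.82 at the transition state. On average the three forming and breaking bonds stand at 45% of their change in bond order at the transition state. The blind forecast that the transition state would be late does not hold: this is a central transition state.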